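Two sets of groups can be read off `O=[S:8](C(F)F)C(F)F.Fc1c(F)c(F)c([C:5](=[O:2])[O:9][OH:4])c(F)c1F>>O=[S:8](C(F)F)(C(F)F)=[O:4].Fc1c(F)c(F)c([C:5]([OH:2])=[O:9])c(F)c1F`. The sulfur S8 carries two difluoromethyl groups and one oxygen. In the peracid, O4 bears H4 and is joined through O9 to the carbonyl carbon C5, whose carbonyl oxygen is O2, and C5 stands on a benzene ring with five fluorine atoms. The step drawn here, read from left to right, is an oxidation of a sulfoxide to a sulfone by a peracid. The barrier is computed for the neutral sulfoxide and the neutral peracid in the gas phase, so it gives no rate, and this step alone does not show how a sulfoxide compares with its sulfide.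

The drawing shows two bonds that form and two that break. S8-O4 forms and O4-O9 breaks, so O4 passes from the peracid to the sulfur. The O4-H4 bond breaks and H4-O2 forms, so H4 comes to rest on O2. Within the acid group, C5-O2 drops to a single bond and O9-C5 rises to a double bond.

The saddle point and the minima on both sides were optimised at B3LYP-D3(BJ)/def2-SVP in the gas phase, and every other level in this discussion is a single point on those geometries. How high is the barrier of this step at each level? What reaction energy does each level give? And how far does each single-point barrier lie from the value at the geometry's own level?

Here the level is B3LYP-D3(BJ)/def2-SVP in the gas phase, energies are told in electronic energy and a barrier is measured from the separated molecules, save where something else is named. For this saddle point the calculation arrives at a 10.4 kcal/mol barrier above the separated molecules, in electronic energy at B3LYP-D3(BJ)/def2-SVP in the gas phase. A single point with a second basis set comes to a 9.9 kcal/mol barrier above the separated molecules, in electronic energy at B3LYP-D3(BJ)/6-31G(d)//B3LYP-D3(BJ)/def2-SVP in the gas phase. Returning to the first basis set with a second functional, the calculation yields a 13.3 kcal/mol barrier above the separated molecules, in electronic energy at PBE0-D3(BJ)/def2-SVP//B3LYP-D3(BJ)/def2-SVP in the gas phase. A third functional on the same basis set brings a 21.4 kcal/mol barrier above the separated molecules, in electronic energy at ωB97X-D/def2-SVP//B3LYP-D3(BJ)/def2-SVP in the gas phase.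

Now the reaction energies, for the whole change from sulfoxide and peracid to sulfone and carboxylic acid. The geometry's own level has a reaction energy that comes to -48.6 kcal/mol between the separate, relaxed molecules of the two sides, in electronic energy at B3LYP-D3(BJ)/def2-SVP in the gas phase. The single point with the second basis set has a reaction energy that comes to -51.0 kcal/mol between the separate, relaxed molecules of the two sides, in electronic energy at B3LYP-D3(BJ)/6-31G(d)//B3LYP-D3(BJ)/def2-SVP in the gas phase. The second functional brings a reaction energy that comes to -52.7 kcal/mol between the separate, relaxed molecules of the two sides, in electronic energy at PBE0-D3(BJ)/def2-SVP//B3LYP-D3(BJ)/def2-SVP in the gas phase. The third functional brings a reaction energy that comes to -52.7 kcal/mol between the separate, relaxed molecules of the two sides, in electronic energy at ωB97X-D/def2-SVP//B3LYP-D3(BJ)/def2-SVP in the gas phase.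

That leaves the distance of each single-point barrier from the geometry's own value, taken in the same order. For the second basis set, going from B3LYP-D3(BJ)/def2-SVP to B3LYP-D3(BJ)/6-31G(d)//B3LYP-D3(BJ)/def2-SVP, in electronic energy in the gas phase, moves the barrier, counted from the separated molecules, by 0.5 kcal/mol: the two values count as about the same. For the second functional, going from B3LYP-D3(BJ)/def2-SVP to PBE0-D3(BJ)/def2-SVP//B3LYP-D3(BJ)/def2-SVP, in electronic energy in the gas phase, raises the barrier, counted from the separated molecules, by 2.9 kcal/mol. For the third functional, going from B3LYP-D3(BJ)/def2-SVP to ωB97X-D/def2-SVP//B3LYP-D3(BJ)/def2-SVP, in electronic energy in the gas phase, raises the barrier, counted from the separated molecules, by 11.0 kcal/mol. Outside that comparison, for steps of this kind the more reliable ωB97M-V/def2-TZVP puts the reaction energy about 14 kcal/mol lower than ωB97X-D/def2-SVP does, which would make it about -67 kcal/mol for this step.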